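I take the drawing and look at which groups sit where: `N#C[C:4]1=[C:2](C#N)[C@H:8]2[CH2:10][CH2:6][C@@H:7]1[CH:1]=[C:11]2C1CCC1>>N#C[c:4]1[c:2](C#N)[cH:8][c:11](C2CCC2)[cH:1][cH:7]1.[CH2:10]=[CH2:6]`. C2 and C4 each carry a cyano group, and a double bond joins them. C8 sits next to C2, and C7 sits next to C4. C11 carries the cyclobutyl group and stands next to C8. C1 stands next to C7 and carries one hydrogen, and a double bond joins C1 to C11. C10 and C6 are methylene carbons, bonded to each other, and they bridge C8 and C7. So the bonds that must break are C8-C10 and C7-C6. I commit to that. The right side shows a six-membered ring carrying both cyano groups and the cyclobutyl group, plus ethylene.

The step drawn here, read from left to right, is a retro-Diels-Alder loss of an alkene from a bicyclooctadiene to an arene.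

Now what one would expect from these structures. The forecaster reasoned that the two breaking bonds would be unequal. It reasoned that the cyclobutyl group on C11 should stabilise allylic character growing from C8, but this is probably mistaken, since C11 is the middle carbon of that allyl unit, where an alkyl group has little effect. The forecaster expected C8-C10 to run ahead of C7-C6. It expected one concerted passage with one transition state and no intermediate. The forecaster reasoned that a thermal loss of ethylene should need heating, and that the forming ring should lower the barrier. The forecaster expected a central transition state, with the bonds stretched and the ethylene not yet free.

I turn to the calculation and fix my terms. Unless something else is named, an energy here is an electronic energy at B3LYP-D3(BJ)/def2-SVP in the gas phase, and a barrier is counted from the minimum at the reactant end of the path. Bond orders are Wiberg bond orders in the IAO basis.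

I watch C8-C10 and C7-C6 along the path. At 27% of the stretch of the path in which the bonds change the electronic energy at B3LYP-D3(BJ)/def2-SVP in the gas phase is 25.3 kcal/mol above the minimum at the reactant end of the path, with C8-C10 at 1.92 Å (bond order 0.71), C7-C6 at 1.94 Å (0.70).

Where does the transition state lie? The transition state lies at 46% of the stretch of the path in which the bonds change. The blind forecast that the transition state would be central holds: judged by how far the bond changes have come, the transition state is central.

The climb to it comes out as a barrier of 31.2 kcal/mol in electronic energy above the minimum at the reactant end of the path at B3LYP-D3(BJ)/def2-SVP in the gas phase. Beside it stands a barrier of 37.1 kcal/mol in electronic energy above the minimum at the reactant end of the path at ωB97M-V/def2-TZVP//B3LYP-D3(BJ)/def2-SVP in the gas phase. The blind forecast of 38.0 kcal/mol for the barrier in electronic energy above the minimum at the reactant end of the path at B3LYP-D3(BJ)/def2-SVP in the gas phase lies 6.8 kcal/mol over the calculated value.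

Do the two bonds change together or one after the other? The blind forecast that C8-C10 would change before C7-C6 along the path does not hold: along the path C7-C6 and C8-C10 change together. At the transition state, C7-C6 and C8-C10 are about equally far along. I take each bond in turn. C8-C10 reaches half of its change at 45% of the stretch of the path in which the bonds change, and C7-C6 reaches half of its change at 44% of that stretch.

As for the shape of the whole event, the blind forecast that the path would run in one stage holds: along the path the bonds change in one stage.

I return to C8-C10 and C7-C6. At 73% of the stretch of the path in which the bonds change the electronic energy at B3LYP-D3(BJ)/def2-SVP in the gas phase is 23.6 kcal/mol above the minimum at the reactant end of the path, with C8-C10 at 2.38 Å (bond order 0.16), C7-C6 at 2.39 Å (0.15). The point at 73% of that stretch is not the path's end: its energy stands 23.6 kcal/mol above the minimum at the product end of the path. The calculation finds a 0.0 kcal/mol reaction energy in electronic energy between the minima at the two ends of the path at B3LYP-D3(BJ)/def2-SVP in the gas phase.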